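`C[C:1]#[N+:2][S-:5].CC[CH:7]=[C:3](C)C>>CC[C@@H:7]1[S:5][N:2]=[C:1](C)[C:3]1(C)C`

`C[C:1]#[N+:2][S-:5].C[C:3](C)=[CH:7]C=O>>C[C:1]1=[N:2][S:5][C@H:7](C=O)[C:3]1(C)C`

Read from left to right, both reactions drawn here are of one class: each is a 1,3-dipolar cycloaddition of a nitrile sulfide to an alkene.

What stays the same in both reactions is the nitrile sulfide and most of the alkene. The nitrile sulfide is a chain of three atoms, C1, N2 and S5, with a methyl group on C1, a triple bond between C1 and N2, the plus charge on N2 and the minus charge on S5. The alkene has its double bond between C3 and C7; C3 carries two methyl groups and C7 carries one hydrogen. Two bonds form, in both members: C1-C3 and S5-C7. The C3-C7 bond drops to a single bond, and C1-N2 is drawn triple on the left and double on the right. The one group that changes is the other group on C7: an ethyl group in the ethyl member, a formyl group in the formyl member. It sits directly on an atom that takes a new bond, and its own bonds are drawn alike on both sides. Each product is a five-membered ring holding one sulfur, one nitrogen and three carbons. In that ring C1 keeps its methyl group and a double bond to N2, C3 keeps two methyl groups, and C7 carries the ethyl or formyl group.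

For either member a barrier is the height above the separated molecules; no lower barrier is named where the two lie within 1.0 kcal/mol; both levels use one set of geometries, optimised at B3LYP-D3(BJ)/def2-SVP; all barriers here are electronic energies in the gas phase.

For the ethyl member the barrier at B3LYP-D3(BJ)/def2-SVP is 7.9 kcal/mol, for the formyl member it is 5.8 kcal/mol: the formyl member has the lower barrier, by 2.1 kcal/mol.

The barriers at ωB97M-V/def2-TZVP are 13.0 kcal/mol for the ethyl member and 11.0 kcal/mol for the formyl member, a gap of 2.0 kcal/mol with the formyl member as the lower.

Going from B3LYP-D3(BJ)/def2-SVP to ωB97M-V/def2-TZVP, the barrier of the ethyl member moves by +5.1 kcal/mol, that of the formyl member by +5.2 kcal/mol; the gap, the formyl member's barrier less the ethyl member's, goes from -2.1 kcal/mol to -2.0 kcal/mol: a move of 0.1 kcal/mol.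

Over 522 counted pairs, made of 364 reactions of this class, the median size of a barrier's move is 5.1 kcal/mol, that of a gap's move 0.4 kcal/mol; 0.8 kcal/mol or less is the move of eight gaps in ten; the order that is called at B3LYP-D3(BJ)/def2-SVP, in 284 pairs, stands at ωB97M-V/def2-TZVP in 243, is turned round in none and is too close to call in 41; this pair is one of those counted.

When a further pair of the class is taken up, the gap at ωB97M-V/def2-TZVP is usually found within 0.8 kcal/mol of the gap at B3LYP-D3(BJ)/def2-SVP; a single barrier is another matter: its median move, 5.1 kcal/mol, is at least twice the gap's, 0.4 kcal/mol; these numbers are on the change of level alone, not on how true either level is.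

The gap of this pair moves by 0.1 kcal/mol, which lies within the 0.8 kcal/mol that covers eight cases of ten; the pair's order holds: the formyl member has the lower barrier at B3LYP-D3(BJ)/def2-SVP and at ωB97M-V/def2-TZVP.

How often such an estimate holds was counted on some computed cases of the class; for further cases it may hold less often.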